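For the step `C[Si:9](C)(C)[O:4]/[CH:3]=[CH:6]\[C:5](C(F)(F)F)=[O:1]>>C[Si:9](C)(C)[O:1]/[C:5](C(F)(F)F)=[CH:6]\[CH:3]=[O:4]`, how high is the barrier, how long are O1-Si9 and O4-Si9 at the transition state, and where on the path does that transition state stand?

On seeing the structures the forecaster thought that the ketone oxygen O1 could reach the silicon on O4 directly. It reasoned that the double bond geometry would hold O4 and O1 on the same side of the chain. The forecaster pictured silicon bound to both oxygens at once and five-coordinate in the transition state. The pi system should then slide along the chain in one smooth shift, with no bond to carbon broken. The forecaster argued that such a smooth shift and a tolerant silicon would keep the barrier in check. The trifluoromethyl group was expected to leave the step close to thermoneutral. An exchange of one silicon-oxygen bond for another that looked symmetric should give a transition state near the middle of the path. The forecaster expected the two silicon-oxygen distances to be similar and both stretched beyond a normal single bond, with the forming one slightly longer than the breaking one.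

As drawn, from left to right, this step is a 1,5-shift of a silyl group between the two oxygens of a silyl enol ether of a 1,3-dicarbonyl compound.

The structures as drawn fix the bookkeeping. In the reactant Si9 carries three methyl groups and stands on O4. O4 is bonded to C3, C3 is double-bonded to C6, C6 is bonded to C5, and C5 holds the trifluoromethyl group and the carbonyl oxygen O1. In the product Si9 stands on O1, and O4 is the carbonyl oxygen on C3. O1-Si9 forms and O4-Si9 breaks. C5-C6 rises to a double bond. C3-O4 rises to a double bond. O1-C5 drops to a single bond. C6-C3 drops to a single bond.

The first question concerns the two bonds to silicon. The calculated path opens with O4-Si9 measuring 1.73 Å at the reactant end of the path. Next comes O4-Si9 measuring 1.99 Å at the transition state. The forecast of 1.88 Å for O4-Si9 is 0.11 Å shorter than the calculated value and counts as a hit. On the other side of silicon the optimised structure has O1-Si9 measuring 1.97 Å. The forecast of 1.98 Å for O1-Si9 is 0.01 Å longer than the calculated value and counts as a hit. The path closes with O1-Si9 measuring 1.73 Å at the product end of the path.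

The second question is where the transition state stands on the path. Charges are IAO charges and bond orders are Wiberg bond orders in the IAO basis, at B3LYP-D3(BJ)/def2-SVP. The two bonds to silicon show an O1-Si9 bond order of 0.42 at the transition state and an O4-Si9 bond order of 0.41. Along the carbon chain the calculation has a C5-C6 bond order of 1.39 and a C6-C3 bond order of 1.33. The two carbon-oxygen bonds carry a C3-O4 bond order of 1.49 and an O1-C5 bond order of 1.42. O1-Si9 stands at 61% of its change in bond order, and O4-Si9 stands at 40% of its change in bond order. The two forming and breaking bonds have made 50% of their change in bond order on average. The blind forecast that the transition state would be central holds: this is a central transition state.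

The charges on the three atoms of the exchange come next. The path takes the oxygen that gives up silicon from O4 with a charge of -0.50 e at the reactant end of the path to O4 with a charge of -0.43 e at the transition state. For the oxygen that receives it, the computed values run from O1 with a charge of -0.42 e at the reactant end of the path to O1 with a charge of -0.44 e at the transition state. The third pair is Si9 with a charge of 1.29 e at the reactant end of the path and Si9 with a charge of 1.25 e at the transition state.

The third question is the energy of the step. Unless something else is named, an energy here is an electronic energy at ωB97M-V/def2-TZVP on geometries from B3LYP-D3(BJ)/def2-SVP in the gas phase, and a barrier is counted from the minimum at the reactant end of the path. The two ends of the path differ by a reaction energy in electronic energy between the minima at the two ends of the path at ωB97M-V/def2-TZVP//B3LYP-D3(BJ)/def2-SVP in the gas phase that comes to -1.3 kcal/mol. Now the barrier, and with it the effect of the surrounding medium and of the functional. As computed, going from the gas phase to the SMD (solvation model based on density) continuum model of acetonitrile at B3LYP-D3(BJ)/def2-SVP, in electronic energy, moves the barrier, counted from the minimum at the reactant end of the path, by 0.0 kcal/mol, which counts as about the same. For the other solvent, going from the gas phase to the SMD (solvation model based on density) continuum model of toluene at B3LYP-D3(BJ)/def2-SVP, in electronic energy, moves the barrier, counted from the minimum at the reactant end of the path, by 0.0 kcal/mol, which counts as about the same. In the calculation, the barrier in electronic energy above the minimum at the reactant end of the path in the gas phase, always with the saddle point and the minima on both sides as optimised at B3LYP-D3(BJ)/def2-SVP, comes to 12.8 kcal/mol at B3LYP-D3(BJ)/def2-SVP, 14.6 kcal/mol at M06-2X/6-311+G(d,p), 14.2 kcal/mol at M06-2X/def2-TZVP, 12.7 kcal/mol at PBE0-D3(BJ)/def2-TZVP and 12.7 kcal/mol at ωB97M-V/def2-TZVP. The blind forecast of 18.0 kcal/mol for the barrier in electronic energy above the minimum at the reactant end of the path at ωB97M-V/def2-TZVP//B3LYP-D3(BJ)/def2-SVP in the gas phase lies 5.3 kcal/mol over the calculated value.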